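I read the drawing: `O=C1CC[N+:3](=[CH2:9])[N-:1]1.C/[CH:7]=[CH:4]/CO>>C[C@@H:7]1[CH2:9][N:3]2CCC(=O)[N:1]2[C@H:4]1CO`. C4 carries the hydroxymethyl group. C7 carries a methyl group. The other member has the alkene `C/[CH:7]=[CH:4]/C`, with a methyl group on C4. That is the whole change. It sits directly on a reacting atom. The oxygen stands one carbon away from C4.

Now the dipole, `[CH2:9]=[N+:3]1CCC(=O)[N-:1]1`. Its methylene end is C9. Its other end is N1, which has the formal negative charge and is bonded to the carbonyl carbon. The middle atom N3 has the formal positive charge. Two bonds must form: C9-C7 and N1-C4. C9-N3 drops to a single bond. C7-C4 drops to a single bond. So C4 ends up bonded to N1, and the varied group stands right beside the new bond.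

I have the atoms. What should the change do to the barrier?

The forecaster reasoned that the swap would alter the electronic character of the alkene only slightly. The forecaster argued that the hydroxyl group itself would make the difference. The forecaster thought that the hydroxyl could swing to the carbonyl oxygen or to the lone pair of N1. Such a contact would be absent from the separated molecules and would appear only at the transition state. The forecaster expected this contact to lower the barrier. The forecaster concluded that the hydroxymethyl member should have the lower barrier, and it guessed a figure for the gap.

Unless the sentence names something else, read every energy as electronic energy at ωB97M-V/def2-TZVP on geometries from B3LYP-D3(BJ)/def2-SVP in the gas phase and every barrier as measured from the separated molecules. Where a member can go endo or exo, its exo transition state is the one taken; the endo paths are not compared here. Direction of the effect: the blind forecast that the hydroxymethyl member would have the lower barrier holds: the barrier in electronic energy above the separated molecules at ωB97M-V/def2-TZVP//B3LYP-D3(BJ)/def2-SVP in the gas phase for the methyl member, 12.1 kcal/mol, is higher than that for the hydroxymethyl member, 9.2 kcal/mol. The blind forecast of 2.5 kcal/mol for the gap by which the hydroxymethyl member would lie below the other, both barriers taken in electronic energy above the separated molecules at ωB97M-V/def2-TZVP//B3LYP-D3(BJ)/def2-SVP in the gas phase, came out 0.4 kcal/mol too small, which counts as a hit. In the calculation, the barrier in electronic energy above the separated molecules at ωB97M-V/def2-TZVP//B3LYP-D3(BJ)/def2-SVP in the gas phase of the hydroxymethyl member lies 2.9 kcal/mol below that of the methyl member.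

Now I look inside each transition state. The bond to ask about is N1-C4, on the carbon I changed. Then comes C9-C7, at the other end of the alkene. I want to know how far each has come in each member, and how evenly the two move.

I fix the terms: the bond orders are of Wiberg's kind, in the IAO basis, at B3LYP-D3(BJ)/def2-SVP. Where on the path do the two saddle points stand? The transition state is early in both members. For the forming bonds, the two members are about the same in the mean share of their change in bond order that the two forming bonds have made, the share of its change in bond order that C9-C7 has made, the share of its change in bond order that N1-C4 has made and the synchronicity, all at the transition state.

Where does the step end? I go back to the drawing. C4 and C7 both stand in the new ring of each product, and each keeps its group. I compare the two sides of each reaction. The reaction energy in electronic energy between the separate, relaxed molecules of the two sides at ωB97M-V/def2-TZVP//B3LYP-D3(BJ)/def2-SVP in the gas phase for the methyl member, -46.3 kcal/mol, is higher than that for the hydroxymethyl member, -51.0 kcal/mol.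

I close on the barriers from the geometry step, where the barrier in electronic energy above the separated molecules at B3LYP-D3(BJ)/def2-SVP in the gas phase for the hydroxymethyl member, 2.8 kcal/mol, is lower than that for the methyl member, 6.9 kcal/mol.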